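In `[BH3-:7][NH3+:3].c1ccc(/[CH:2]=[N:5]/c2ccoc2)cc1>>[BH2:7][NH2:3].c1ccc([CH2:2][NH:5]c2ccoc2)cc1`, the bonds to be made are H3-N5 and H7-C2, and the bonds to be broken are H3-N3 and B7-H7. As drawn, from left to right, this step is a transfer of two hydrogens from an amine borane to an imine.

The amine borane has two heavy atoms, B7 and N3, joined by a single bond. B7 carries three hydrogens and a formal negative charge; N3 carries three hydrogens and a formal positive charge. Two of these six hydrogens move: H7 on B7 and H3 on N3. The other four stay on their atoms on both sides of the arrow.

The imine has a double bond between C2 and N5. C2 carries one hydrogen and a phenyl ring. N5 carries no hydrogen; its substituent is a furan ring, five-membered, with one oxygen and four carbons, and it is joined to N5 through a ring carbon separated from the oxygen by one further ring carbon. The reacting atoms of the imine are C2 and N5, and neither ring holds a reacting atom.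

H7 is bonded to B7 on the left of the arrow and to C2 on the right: B7-H7 breaks and H7-C2 forms. H3 is bonded to N3 on the left and to N5 on the right: H3-N3 breaks and H3-N5 forms. C2-N5 drops to a single bond. As drawn, a line joins B7 and N3 on both sides of the arrow.

In the new amine, C2 bears two hydrogens beside the phenyl ring and N5, and N5 bears the former H3 beside C2 and the furan ring. In the other product, B7 and N3 each bear two hydrogens, and the formal charges are gone.

Both barriers count from the separated molecules, at B3LYP-D3(BJ)/def2-SVP, with geometries and harmonic frequencies of that level, as ideal gases at 298.15 K and 1 atm each; in this class two molecules meet at the saddle point. Added here are the changes in zero-point energy and thermal enthalpy and the entropy term, which is minus the temperature times the change in entropy. A correction of +9.5 kcal/mol leads from 5.5 kcal/mol in electronic energy to 15.0 kcal/mol in free energy. By itself the entropy term is +12.1 kcal/mol: two molecules that moved freely are one unit at the saddle point, and that motion is now vibration. Over 51 counted reactions of the class: a median of +10.0 kcal/mol, +9.1 kcal/mol to +11.7 kcal/mol for four in five; here it lies inside that range. Among these reactions a correction of +10.0 kcal/mol brought the electronic barrier to the one in free energy, within a margin of 1.7 kcal/mol, in at least four cases in five. Here: 15.5 kcal/mol by the sum, 15.0 kcal/mol by the calculation: 0.5 kcal/mol apart, inside the margin.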